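Notes to self on the shift of a formimidoyl group from nitrogen to oxygen, `[H]/N=[CH:9]\[N:3](C)[C:8](O)=[O:1]>>[H]/N=[CH:9]\[O:1]/[C:8](O)=[N:3]/C`. What sits where in the reactant `[H]/N=[CH:9]\[N:3](C)[C:8](O)=[O:1]`: N3 carries three things, namely a methyl group, the migrating carbon C9 and the acid carbon C8. C9 itself bears one hydrogen and is doubly bonded to an imine nitrogen that has a hydrogen of its own. C8 holds a hydroxyl group and the carbonyl oxygen O1. In the product `[H]/N=[CH:9]\[O:1]/[C:8](O)=[N:3]/C` the same C9 hangs on O1. So on the drawings N3-C9 breaks and C9-O1 forms. In the same step C8-O1 drops to a single bond, and N3-C8 rises to a double bond. The methyl and the hydroxyl group keep their places on both sides. N3, C8 and O1 are joined in a row, so with C9 the reacting atoms close a ring of four atoms at the transition state.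

What one would expect from the drawings alone, as a forecaster argued it. The forecaster reasoned that C9 must sit between N3 and O1 with both partial bonds present at once. It reasoned that such a small cyclic arrangement carries a geometric penalty, and it expected the lone pair on O1 and the pi system at C9 to ease the electronic side only. The barrier should therefore be high. The forecaster thought the amide-like start would be the more stable end, so it expected the transition state to look like the product and to come late. Since both changes run through the same four atoms, the forecaster expected them to go in concert, and it expected a single continuous stage with no plateau on the way.

Now along the path, from the reactant end. Conventions for everything below: the level is B3LYP-D3(BJ)/def2-SVP in the gas phase and the energies are given in electronic energy, unless something else is named; a barrier is counted from the minimum at the reactant end of the path. Also, charges are IAO charges and bond orders are Wiberg bond orders in the IAO basis.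

The thing to look at near the start of the stretch is where C9 stands between its two partners. 24% into the stretch of the path in which the bonds change, the electronic energy at B3LYP-D3(BJ)/def2-SVP in the gas phase stands at 29.2 kcal/mol above the minimum at the reactant end of the path; C9-O1 is 2.22 Å long (bond order 0.06), N3-C9 is 1.56 Å long (0.87).

Next question: where is the top, and how high is it? For the location, the transition state lies at 57% of the stretch of the path in which the bonds change. The calculation finds a barrier of 56.4 kcal/mol in electronic energy above the minimum at the reactant end of the path at B3LYP-D3(BJ)/def2-SVP in the gas phase. A single-point check on the same geometry gives a barrier of 55.8 kcal/mol in electronic energy above the minimum at the reactant end of the path at ωB97M-V/def2-TZVP//B3LYP-D3(BJ)/def2-SVP in the gas phase. On the height, then: the blind forecast of 40.0 kcal/mol for the barrier in electronic energy above the minimum at the reactant end of the path at B3LYP-D3(BJ)/def2-SVP in the gas phase came out 16.4 kcal/mol too low. The blind forecast that the transition state would be late does not hold: judged by how far the bond changes have come, the transition state is central.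

How do the two bonds at C9 share the stretch? For the bond to nitrogen, N3-C9 is half changed at 50% of the stretch of the path in which the bonds change. For the bond to oxygen, C9-O1 is half changed at 58% of that stretch. As to the sequence, the blind forecast that the two bonds would change together along the path is one that the numbers lean against: they put the breaking of N3-C9 ahead of the forming of C9-O1, though not by enough on every measure for a firm call.

What remains is the product end, where the pair of distances at C9 is again the thing to read. 99% into the stretch of the path in which the bonds change, the electronic energy at B3LYP-D3(BJ)/def2-SVP in the gas phase stands at 36.0 kcal/mol above the minimum at the reactant end of the path; C9-O1 is 1.42 Å long (bond order 0.89), N3-C9 is 2.40 Å long (0.04).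

Last item, the shape of the whole profile: the blind forecast that the path would run in one stage holds: the path runs in one stage.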